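Look first at what sits on the reacting atoms in `C/[N+:7]([CH2-:2])=[CH:4]/[C:9](C)=O.C[CH:5]=[CH2:1]>>C[N:7]1[CH2:2][C@@H:5](C)[CH2:1][C@H:4]1[C:9](C)=O`. N7 carries a methyl group and the positive charge as drawn. C2 is a methylene end with the negative charge, and C4 carries the acetyl group through C9. On the alkene, C5 bears a methyl group and C1 is the terminal methylene.

The step drawn here, read from left to right, is a 1,3-dipolar cycloaddition of an azomethine ylide to an alkene.

What has to change? Two bonds form, C4-C1 and C2-C5, and C1-C5 and C4-N7 each drop to a single bond. The product as drawn holds a five-membered ring.

What would you forecast from that alone? The forecaster judged the alkene nearly unactivated. The forecaster reasoned that neither partner was strongly activated toward the other. That mismatch should set the height of the barrier. The forecaster reasoned that two pi bonds would become two new sigma bonds. It expected the charge separation of the ylide to be quenched, and it expected an exothermic step.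

So how high is the barrier? For this whole lecture, unless the sentence names something else, read every energy as electronic energy at ωB97M-V/def2-TZVP on geometries from B3LYP-D3(BJ)/def2-SVP in the gas phase and every barrier as measured from the separated molecules. The saddle point has the exo shape, with the acetyl carbonyl group s-cis to the C4-N7 double bond, and the calculation gives it a barrier of 5.9 kcal/mol above the separated molecules, in electronic energy at ωB97M-V/def2-TZVP//B3LYP-D3(BJ)/def2-SVP in the gas phase. The blind forecast of 13.0 kcal/mol for the barrier in electronic energy above the separated molecules at ωB97M-V/def2-TZVP//B3LYP-D3(BJ)/def2-SVP in the gas phase turned out 7.1 kcal/mol too high.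

Is that the only number you can quote? Take the energy kinds in turn. With zero-point energy you reach a barrier of 7.5 kcal/mol above the separated molecules, in electronic energy with zero-point energy at ωB97M-V/def2-TZVP//B3LYP-D3(BJ)/def2-SVP in the gas phase. Next comes enthalpy, with a barrier of 6.8 kcal/mol above the separated molecules, in enthalpy at ωB97M-V/def2-TZVP//B3LYP-D3(BJ)/def2-SVP in the gas phase.

The free energy of activation is the difference in Gibbs free energy between the transition state and the starting point of the count. The harmonic treatment gives a barrier of 20.0 kcal/mol above the separated molecules, in free energy (harmonic, 1 atm) at ωB97M-V/def2-TZVP//B3LYP-D3(BJ)/def2-SVP in the gas phase. Treat the low modes after Grimme and you have a barrier of 20.4 kcal/mol above the separated molecules, in free energy (low modes after Grimme, 1 atm) at ωB97M-V/def2-TZVP//B3LYP-D3(BJ)/def2-SVP in the gas phase.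

What about the standard state? The harmonic treatment now stands at a barrier of 18.1 kcal/mol above the separated molecules, in free energy (harmonic, 1 M) at ωB97M-V/def2-TZVP//B3LYP-D3(BJ)/def2-SVP in the gas phase. The Grimme treatment stands at a barrier of 18.5 kcal/mol above the separated molecules, in free energy (low modes after Grimme, 1 M) at ωB97M-V/def2-TZVP//B3LYP-D3(BJ)/def2-SVP in the gas phase.

From where do you count? Everything so far started at the separated molecules. The two partners also form a complex, and from there the calculation has a barrier of 10.3 kcal/mol above the complex of the two partners, in electronic energy at ωB97M-V/def2-TZVP//B3LYP-D3(BJ)/def2-SVP in the gas phase. With the Grimme treatment, the same saddle point shows a barrier of 12.9 kcal/mol above the complex of the two partners, in free energy (low modes after Grimme, 1 M) at ωB97M-V/def2-TZVP//B3LYP-D3(BJ)/def2-SVP in the gas phase.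

Where does the step lead?

The step has a reaction energy that comes to -56.9 kcal/mol between the separate, relaxed molecules of the two sides, in electronic energy at ωB97M-V/def2-TZVP//B3LYP-D3(BJ)/def2-SVP in the gas phase.

The path has a reaction energy that comes to -47.0 kcal/mol between the minima at the two ends of the path, in electronic energy at ωB97M-V/def2-TZVP//B3LYP-D3(BJ)/def2-SVP in the gas phase.

The path also has a reaction energy that comes to -39.3 kcal/mol between the minima at the two ends of the path, in electronic energy at B3LYP-D3(BJ)/def2-SVP in the gas phase.

The blind forecast of -46.0 kcal/mol for the reaction energy in electronic energy between the separate, relaxed molecules of the two sides at ωB97M-V/def2-TZVP//B3LYP-D3(BJ)/def2-SVP in the gas phase turned out 10.9 kcal/mol too high.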